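`CCC[C:2]1=[CH:9][CH:8]=[CH:4][C@@H:3]1[B:1](C)C`

What changes in this step, bond by bond, and how far does its barrier move between two kinds of calculation?

A dimethylboryl group sits on C3, a propyl chain sits on the adjacent C2, and a single hydrogen sits on C4, the other ring neighbour of C3, in the reaction as drawn: `CCC[C:2]1=[CH:9][CH:8]=[CH:4][C@@H:3]1[B:1](C)C>>CCC[C:2]1=[CH:3][C@@H:4]([B:1](C)C)[CH:8]=[CH:9]1`. The step drawn here, read from left to right, is a [1,5]-sigmatropic shift of a boryl group around a cyclopentadiene ring.

Let us take the reactant atom by atom. It is a five-membered carbon ring made up of C2, C3, C4, C8 and C9. C3 is the one saturated carbon of that ring, and it carries a hydrogen as well as the boron atom B1. The boron has three groups on it: two methyl groups and C3. The other four ring carbons are tied up in two double bonds, C9-C2 and C4-C8, and the single bond C8-C9 links those two.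

Now read across the arrow. Six bonds change. B1-C3 breaks and B1-C4 forms, which places the boron on the neighbouring ring carbon. The four remaining changes all lie in the ring. C3-C2 rises to a double bond, and so does C8-C9. C9-C2 drops to a single bond, and so does C4-C8. The new saturated ring carbon of the product is C4, which bears the boron and its hydrogen. C3 now bears just its hydrogen, and C2 still carries the propyl chain. The two methyl groups stay on the boron throughout.

The geometries come from B3LYP-D3(BJ)/def2-SVP; the barriers, electronic energies in the gas phase, count from the reactant at its lowest located minimum. The barrier of this step: 3.6 kcal/mol at B3LYP-D3(BJ)/def2-SVP; 3.1 kcal/mol at ωB97M-V/def2-TZVP; the move, -0.5 kcal/mol. Among the 38 steps of its class computed alike the median move is -1.2 kcal/mol; between -2.2 kcal/mol and -0.5 kcal/mol lie eight of ten: this step lies at the upper edge of that span. In eight of ten or more of these steps the class's median, added to the barrier at B3LYP-D3(BJ)/def2-SVP, gave the barrier at ωB97M-V/def2-TZVP to within 1.0 kcal/mol: on a next step of the class computed alike allow for that much. For this step too the sum came within the allowance: 2.4 kcal/mol, 0.7 kcal/mol from its barrier at ωB97M-V/def2-TZVP; with nothing added the two barriers lie 0.5 kcal/mol apart; this step is one of the 38 steps counted.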